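Student: How high is the barrier when `C=C(C#N)C(N)NN` falls apart into `C=C=CN` and `N#CNN`, and what does the transition state look like?

Tutor: Let me begin with a forecaster who saw only the drawn structures and no number. The forecaster thought at once of a four-centre shift in which the cyano group would travel from carbon to nitrogen. With labels the step is `C=[C:2]([C:1]#N)[CH:3](N)[NH:4]N>>C=[C:2]=[CH:3]N.N#[C:1][NH:4]N`. As drawn, C1 is the cyano carbon, C2 is the alkene carbon that carries it, C3 is the neighbouring carbon with the amino group, and N4 is the hydrazine nitrogen bonded to C3. N4-C1 forms, C2-C1 breaks and C3-N4 breaks. The four reacting atoms make a ring of four atoms at the transition state.

The forecaster reasoned that the amino group on C3 would push electron density toward that carbon as its bond to N4 weakened. It expected C3-N4 to stretch readily for that reason. The forecaster argued that the cyano group should leave C2 easily, because the nitrile could take up negative charge, and that C1 should still attract the lone pair of N4. The forecaster pictured a transition state with separated charges, and it reasoned that the absence of a solvent would keep the barrier up. It thought that the push of the amino group and the pull of the nitrile should bring the barrier below that of a plain four-centre alkyl shift. Both breaking bonds were expected to be well stretched, and C3-N4 was expected to be stretched somewhat more than C2-C1. The forecaster judged that bond breaking would be advanced while the allene would be unfinished, so it expected a transition state midway between the two ends.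

Now to the optimised structures, bond by bond. The bond from the cyano carbon to the alkene starts with C2-C1 measuring 1.44 Å at the reactant end of the path, and the saddle point shows C2-C1 measuring 1.54 Å at the transition state. The forecast of 2.05 Å for C2-C1 was 0.51 Å too long. The bond between C3 and the hydrazine nitrogen begins with C3-N4 measuring 1.46 Å at the reactant end of the path and reaches the saddle point with C3-N4 measuring 2.24 Å at the transition state. On this second distance, the forecast of 2.00 Å for C3-N4 was 0.24 Å too short. The new bond is found with N4-C1 measuring 1.53 Å, and the path ends with N4-C1 measuring 1.34 Å at the product end of the path.

How far has each bond changed? A word on terms: by bond order is meant the Wiberg bond order in the IAO basis, by charge the IAO charge, at B3LYP-D3(BJ)/def2-SVP. By that count C3-N4 has covered 69% of the way to its product bond order at the transition state, and N4-C1 has covered 66% of the way to its product bond order. For the remaining bond, C2-C1 has covered 18% of the way to its product bond order. Over the set, the three forming and breaking bonds have made 51% of their change in bond order on average. As for where the saddle point lies along the path, the blind forecast that the transition state would be central holds: this is a central transition state.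

That leaves the energies you asked about. The convention is this: what follows is electronic energy at ωB97M-V/def2-TZVP on geometries from B3LYP-D3(BJ)/def2-SVP in the gas phase wherever nothing else is named, with each barrier counted from the minimum at the reactant end of the path. Between the ends of the path the calculation finds a reaction energy of 34.6 kcal/mol in electronic energy between the minima at the two ends of the path at ωB97M-V/def2-TZVP//B3LYP-D3(BJ)/def2-SVP in the gas phase. The climb to the four-membered saddle point comes out as a 68.6 kcal/mol barrier in electronic energy above the minimum at the reactant end of the path at ωB97M-V/def2-TZVP//B3LYP-D3(BJ)/def2-SVP in the gas phase. The blind forecast of 38.0 kcal/mol for the barrier in electronic energy above the minimum at the reactant end of the path at ωB97M-V/def2-TZVP//B3LYP-D3(BJ)/def2-SVP in the gas phase was 30.6 kcal/mol too low.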